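Question: given only the structures, what would one forecast for the fragmentation of `CC=C=C[CH:4]([OH:6])[C:2](=O)O` into `[H]/[O+]=[C-]\C=C=CC` and `O=CO`, and what does the calculation give for each item?

The forecaster could see the drawn reactant and products, the list of bonds that change, the method and the medium. No energy, no length and no bond order was available to it. The structures themselves say this: C4 carries the hydrogen H4, the hydroxyl oxygen O6, the allenyl chain and the carboxyl carbon C2. In the step C4-C2 breaks, C4-H4 breaks and C2-H4 forms, so H4 leaves with the carboxyl group as the second product. C4 keeps O6 and the allenyl chain, and it is drawn in the first product with a formal negative charge beside a positively charged O6. The atoms C4, H4 and C2 make up a three-membered ring at the transition state, and O6 stands outside it.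

The forecaster reasoned that H4 would move to C2 as a hydride while the carbon-carbon bond gives way. It thought that the fragment left behind would be a hydroxycarbene, and it judged that such a product pair should lie high above the intact acid. From this the forecaster concluded that the transition state should look like the products, with the bond from C4 to C2 expected to be largely gone and the bond from C4 to H4 expected to be clearly stretched. The forecaster argued that a hydrogen shift through a three-membered arrangement joined to the rupture of a carbon-carbon bond should be costly, and that the making of a carbene would add to the cost.

Now the geometry of the optimised saddle point, starting with the hydrogen. In the reactant the calculation has C4-H4 at 1.10 Å at the reactant end of the path. At the saddle point it has C4-H4 at 1.24 Å at the transition state, and on this distance the forecast of 1.35 Å for C4-H4 came out 0.11 Å too long, which counts as a hit. The new contact of the same hydrogen is C2-H4 at 1.50 Å; in the separated acid the structure shows C2-H4 at 1.11 Å at the product end of the path.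

The carbon-carbon bond comes next. It starts as C4-C2 at 1.53 Å at the reactant end of the path. The saddle point has C4-C2 at 2.52 Å at the transition state. The forecast of 2.15 Å for C4-C2 came out 0.37 Å too short.

How far has each bond come? A convention is needed for that: bond orders are Wiberg bond orders in the IAO basis and charges are IAO charges, at B3LYP-D3(BJ)/def2-SVP. By this measure C4-C2 has made 68% of its change in bond order at the transition state. For the hydrogen, C4-H4 has made 34% of its change in bond order, and C2-H4 has made 35% of its change in bond order. The remaining labelled bond appears as C4-O6 with a bond order of 1.25. Over the whole set, the three forming and breaking bonds have made 46% of their change in bond order on average. As to where the saddle point lies between the two ends, the blind forecast that the transition state would be late does not hold: the transition state is central.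

Last, the energy. For what comes now, the level is ωB97M-V/def2-TZVP//B3LYP-D3(BJ)/def2-SVP in the gas phase and the energies are given in electronic energy, unless something else is named; a barrier is counted from the minimum at the reactant end of the path. The products come out with a reaction energy in electronic energy between the minima at the two ends of the path at ωB97M-V/def2-TZVP//B3LYP-D3(BJ)/def2-SVP in the gas phase that comes to 63.1 kcal/mol. The climb to the saddle point is a barrier of 89.3 kcal/mol in electronic energy above the minimum at the reactant end of the path at ωB97M-V/def2-TZVP//B3LYP-D3(BJ)/def2-SVP in the gas phase. Against this number, the blind forecast of 62.0 kcal/mol for the barrier in electronic energy above the minimum at the reactant end of the path at ωB97M-V/def2-TZVP//B3LYP-D3(BJ)/def2-SVP in the gas phase came out 27.3 kcal/mol too low.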